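Notes to self on this allyl vinyl ether rearrangement, `CC/[CH:9]=[CH:7]/[CH2:3][O:2][C:8](C)=[CH2:6]>>CC[C@@H:9]([CH2:6][C:8](C)=[O:2])[CH:7]=[CH2:3]`.

Reading the reactant `CC/[CH:9]=[CH:7]/[CH2:3][O:2][C:8](C)=[CH2:6]` as drawn. O2 links two pieces. On one side it is bonded to C8, which carries a methyl group and is doubly bonded to the terminal methylene C6. On the other side it is bonded to the methylene C3, which is attached to C7, and C7 is doubly bonded to C9. C9 carries an ethyl group. The chain C6, C8, O2, C3, C7, C9 has six atoms, and its two ends are C6 and C9.

Now the product `CC[C@@H:9]([CH2:6][C:8](C)=[O:2])[CH:7]=[CH2:3]`. C6-C9 forms as the new carbon-carbon bond. O2-C3 breaks. C8-O2 rises to a double bond, giving the methyl ketone. C3-C7 rises to a double bond, giving the terminal vinyl group. C6-C8 drops to a single bond, and C7-C9 drops to a single bond. C9 ends up as a stereocentre bearing the ethyl group, the vinyl group and the methylene C6. At the transition state the reacting atoms form a ring of six atoms, and the shape found for it is a boat.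

Questions to carry along the path. Where in the stretch of bond change does the transition state lie? Do the forming bond and the breaking bond change together, or one after the other? How high is the barrier?

Conventions before any numbers: bond orders are Wiberg bond orders in the IAO basis, and unless something else is named, an energy here is an electronic energy at B3LYP-D3(BJ)/def2-SVP in the gas phase, and a barrier is counted from the minimum at the reactant end of the path.

Start near the reactant end and look at the gap between the two chain ends and at the ether bond to C3: at 4% of the stretch of the path in which the bonds change the electronic energy at B3LYP-D3(BJ)/def2-SVP in the gas phase is 16.7 kcal/mol above the minimum at the reactant end of the path, with C6-C9 at 2.71 Å (bond order 0.04), O2-C3 at 1.50 Å (0.86).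

Next thing to look at is the location of the saddle point. In the calculation, the transition state lies at 41% of the stretch of the path in which the bonds change. By that measure, judged by how far the bond changes have come, the transition state is central.

Then look just past the top, again at the same two bonds, and compare their bond orders with each other: at 49% of the stretch of the path in which the bonds change the electronic energy at B3LYP-D3(BJ)/def2-SVP in the gas phase is 28.4 kcal/mol above the minimum at the reactant end of the path, with C6-C9 at 2.33 Å (bond order 0.40), O2-C3 at 2.06 Å (0.29).

How high is the top itself? The path's own level yields a 29.2 kcal/mol barrier in electronic energy above the minimum at the reactant end of the path at B3LYP-D3(BJ)/def2-SVP in the gas phase. The single point on the same geometry comes out as a 35.0 kcal/mol barrier in electronic energy above the minimum at the reactant end of the path at ωB97M-V/def2-TZVP//B3LYP-D3(BJ)/def2-SVP in the gas phase.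

That leaves the question of sequence for the two sigma bonds. For the breaking one, O2-C3 reaches half of its change at 36% of the stretch of the path in which the bonds change. For the forming one, C6-C9 reaches half of its change at 56% of that stretch. As for the sequence, along the path C6-C9 lags behind O2-C3.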